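`CC(C)(C)c1cccc[c:7]1[N+:4]#[C-:2]`

The two bonds at stake are C7-C2 and C7-N4 in `CC(C)(C)c1cccc[c:7]1[N+:4]#[C-:2]>>CC(C)(C)c1cccc[c:7]1[C:2]#[N:4]`. As drawn, from left to right, this step is a rearrangement of an isocyanide to a nitrile. C7-C2 is the new bond, and C7-N4 is lost. On the left stands an aryl isocyanide, a benzene ring that carries two groups on neighbouring carbons. One of these carbons bears a tert-butyl group. The other is C7, and its substituent is the isocyanide group, attached through nitrogen. C7 is a ring carbon with three partners: the carbon that bears the tert-butyl group, a ring carbon that bears a hydrogen, and N4. N4 is bonded to C7 and triple-bonded to C2, and it carries a formal plus charge. C2 is the end of the chain, with N4 as its one partner, and it carries a formal minus charge. On the right stands an aromatic nitrile, with a cyano group on C7. Here the ring carbon C7 has C2 as its partner where the left side has N4. C2 is bonded to C7 and triple-bonded to N4. The right side is drawn neutral at every atom, and N4 is the end of the chain, bonded to C2 alone. The geometries come from B3LYP-D3(BJ)/def2-SVP and stay the same at both levels; all energies are electronic energies in the gas phase; a reaction energy is the difference between the reactant and the product, each at its lowest located minimum. This step's reaction energy is -19.8 kcal/mol at B3LYP-D3(BJ)/def2-SVP and -20.5 kcal/mol at ωB97M-V/def2-TZVP, a shift of -0.7 kcal/mol. In this class, with 192 steps counted, the median shift is -0.5 kcal/mol and eight of ten fall between -0.6 kcal/mol and -0.3 kcal/mol; this step is among those counted and lies under that span. As to a further step of the class, take 0.5 kcal/mol off its reaction energy at B3LYP-D3(BJ)/def2-SVP to estimate the one at ωB97M-V/def2-TZVP; 0.2 kcal/mol is the margin (how far that span reaches from its median); the margin tells how well the one level can stand in for the other in this class, not how accurate either is. On this step: -19.8 kcal/mol less 0.5 kcal/mol gives -20.3 kcal/mol; at ωB97M-V/def2-TZVP the calculation gives -20.5 kcal/mol, 0.2 kcal/mol away, inside the margin; a step beyond the span's end nearer the median can still lie inside the margin, which is the span's longer side.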